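`COC(=O)[C:7](S(C)(=O)=O)=[N+:1]=[N-:9].N#CC[C:2]#[CH:5]`

A methyl ester group and a methylsulfonyl group sit on C7 of `COC(=O)[C:7](S(C)(=O)=O)=[N+:1]=[N-:9]`, and C7 is doubly bonded to N1, which is doubly bonded in turn to the terminal nitrogen N9. In `N#CC[C:2]#[CH:5]` the alkyne carbon C2 carries a cyanomethyl group, a methylene joined to a cyano group, while its triply bonded partner C5 carries one hydrogen. The product as drawn is `COC(=O)[C@@:7]1(S(C)(=O)=O)[N:1]=[N:9][C:2](CC#N)=[CH:5]1`. As drawn, from left to right, this step is a 1,3-dipolar cycloaddition of a diazo compound to an alkyne.

The diazo compound holds formal charges on two neighbouring atoms: positive on N1, negative on N9. The alkyne is terminal, and its cyano group stands one methylene away from C2. That cyano group, the ester group and the sulfonyl group all appear unchanged in the product. The reacting atoms are C7, N1 and N9 on one side and C5 and C2 on the other. Two bonds form: C7-C5 joins the diazo carbon to the alkyne carbon that bears hydrogen, and N9-C2 joins the terminal nitrogen to the alkyne carbon that bears the cyanomethyl group. C7-N1 drops to a single bond, and C5-C2 drops from a triple to a double bond. The new five-membered ring holds C7, N1, N9, C2 and C5. In it C7 bears the ester group, the sulfonyl group, N1 and C5, four different substituents, and it is drawn with one configuration. C5 keeps its hydrogen, C2 keeps the cyanomethyl group, and N1 and N9 carry no formal charge.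

On geometries from B3LYP-D3(BJ)/def2-SVP throughout: electronic energies in the gas phase, with barriers from the separated molecules. The barrier of this step: 14.3 kcal/mol at B3LYP-D3(BJ)/def2-SVP; 20.2 kcal/mol at ωB97M-V/def2-TZVP; the move, +5.9 kcal/mol. Its class, 226 steps computed alike, has a median of +3.7 kcal/mol for that change, with eight of ten from +2.8 kcal/mol to +6.4 kcal/mol: this step lies inside that span. What to allow for on a next step of this class computed alike: 2.7 kcal/mol around the barrier at B3LYP-D3(BJ)/def2-SVP with the class's median added, as in eight of ten or more of these steps. This step's own sum, 18.0 kcal/mol, misses its barrier at ωB97M-V/def2-TZVP by 2.2 kcal/mol: within the allowance.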